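Student: If a paper quotes one barrier for this cycloaddition, how far does that number depend on the level at which it was obtained?

Tutor: Start with the bonds. Between the diene `F/[CH:7]=[CH:6]/[CH:4]=[CH2:9]` and the chloro enone `O=C1CCC[C:8](Cl)=[CH:2]1`, two bonds form: C9-C2 is a new bond, and C7-C8 is a new bond. Inside the diene, C9-C4 drops to a single bond, C6-C7 drops to a single bond, and C4-C6 rises to a double bond. In the enone, C2-C8 drops to a single bond. The product is `O=C1CCC[C@@:8]2(Cl)[C@@H:7](F)[CH:6]=[CH:4][CH2:9][C@@H:2]12`, in which C8 still carries chlorine and C7 still carries fluorine. At the saddle point the reacting atoms form a ring of six atoms, and the approach is endo.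

How high is the climb to that saddle point, and what does each level say about it? A convention comes before any number: what follows is electronic energy at B3LYP-D3(BJ)/def2-SVP in the gas phase wherever nothing else is named, with each barrier counted from the separated molecules. The saddle point and the minima on both sides were optimised there, and every other level is a single point on those structures. For the geometry's own level the calculation finds a barrier in electronic energy above the separated molecules at B3LYP-D3(BJ)/def2-SVP in the gas phase that comes to 16.0 kcal/mol. The energy of the whole step is a reaction energy in electronic energy between the separate, relaxed molecules of the two sides at B3LYP-D3(BJ)/def2-SVP in the gas phase that comes to -43.0 kcal/mol.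

What happens when the basis set alone is exchanged? The result is a barrier in electronic energy above the separated molecules at B3LYP-D3(BJ)/def2-TZVP//B3LYP-D3(BJ)/def2-SVP in the gas phase that comes to 21.5 kcal/mol. Stated as a shift, in electronic energy in the gas phase, the change from B3LYP-D3(BJ)/def2-SVP to B3LYP-D3(BJ)/def2-TZVP//B3LYP-D3(BJ)/def2-SVP raises the barrier, counted from the separated molecules, by 5.5 kcal/mol. Beside it stands a reaction energy in electronic energy between the separate, relaxed molecules of the two sides at B3LYP-D3(BJ)/def2-TZVP//B3LYP-D3(BJ)/def2-SVP in the gas phase that comes to -32.5 kcal/mol.

Next come the two levels built on the second hybrid. The single point with the basis set of the geometry yields a barrier in electronic energy above the separated molecules at PBE0-D3(BJ)/def2-SVP//B3LYP-D3(BJ)/def2-SVP in the gas phase that comes to 14.5 kcal/mol. Against the starting level, in electronic energy in the gas phase, the change from B3LYP-D3(BJ)/def2-SVP to PBE0-D3(BJ)/def2-SVP//B3LYP-D3(BJ)/def2-SVP lowers the barrier, counted from the separated molecules, by 1.5 kcal/mol. For its partner in the other basis set, in electronic energy in the gas phase, the change from B3LYP-D3(BJ)/def2-SVP to PBE0-D3(BJ)/def2-TZVP//B3LYP-D3(BJ)/def2-SVP raises the barrier, counted from the separated molecules, by 3.3 kcal/mol.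

What of the two remaining levels? One of them returns a barrier in electronic energy above the separated molecules at M06-2X/6-31G(d)//B3LYP-D3(BJ)/def2-SVP in the gas phase that comes to 18.5 kcal/mol. Here, in electronic energy in the gas phase, the change from B3LYP-D3(BJ)/def2-SVP to M06-2X/6-31G(d)//B3LYP-D3(BJ)/def2-SVP raises the barrier, counted from the separated molecules, by 2.5 kcal/mol. For the other, in electronic energy in the gas phase, the change from B3LYP-D3(BJ)/def2-SVP to ωB97M-V/def2-TZVP//B3LYP-D3(BJ)/def2-SVP raises the barrier, counted from the separated molecules, by 7.4 kcal/mol. Outside that comparison, ωB97M-V/def2-TZVP, which benchmarks usually find more accurate, gives this step a barrier of 23.4 kcal/mol and a reaction energy of -43.3 kcal/mol on the same geometries.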